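`[CH:6]#[N+:1][CH2-:2].C[C:5](C=O)=[CH2:3]>>C[C@@:5]1(C=O)[CH:6]=[N:1][CH2:2][CH2:3]1`

`[CH:6]#[N+:1][CH2-:2].CC(=O)N[C:5](C)=[CH2:3]>>CC(=O)N[C@@:5]1(C)[CH:6]=[N:1][CH2:2][CH2:3]1`

The two reactions drawn here belong to one class: read from left to right, each is a 1,3-dipolar cycloaddition of a nitrile ylide to an alkene.

The single change between the two structures is the group on C5 of the alkene: the formyl member carries a formyl group there, bound through its carbonyl carbon, and the acetamido member an acetamido group, bound through its nitrogen. Everything else in the two reactants is common to both members. The nitrile ylide is the same molecule in each reaction, a chain of three atoms: C6, which bears one hydrogen, the formally positive N1, and C2, a methylene end with the formal negative charge. The alkene has a terminal methylene carbon, C3, doubly bonded to C5, and C5 also holds a methyl group. Two bonds form: C6-C5 joins one end of the ylide to the substituted alkene carbon, and C2-C3 joins the other end to the methylene carbon. C5-C3 drops to a single bond, and no bond breaks as drawn. The varied group stands on C5, an atom that gains a bond. Each product is a five-membered ring of C5, C6, N1, C2 and C3, and the carbon-nitrogen triple bond of the ylide becomes the double bond of that ring.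

Either member's barrier starts from the separated molecules; the kind of energy and the medium stay the same throughout: electronic energy, in the gas phase; which barrier is the lower is said only for gaps over 1.0 kcal/mol; the energies at both levels rest on the geometries optimised at B3LYP-D3(BJ)/def2-SVP. The formyl member comes to a barrier of 3.8 kcal/mol at M06-2X/def2-TZVP, the acetamido member to one of 9.8 kcal/mol; the formyl member's is the lower by 6.0 kcal/mol. At ωB97M-V/def2-TZVP one finds a barrier of 3.8 kcal/mol for the formyl member and of 9.2 kcal/mol for the acetamido member; the gap is 5.4 kcal/mol, and the lower barrier is the formyl member's. Between M06-2X/def2-TZVP and ωB97M-V/def2-TZVP the two barriers move by 0.0 kcal/mol (the formyl member) and -0.6 kcal/mol (the acetamido member): the gap (the acetamido member's barrier less the formyl member's) goes from +6.0 kcal/mol to +5.4 kcal/mol and so moves by 0.6 kcal/mol. Across 72 counted pairs of 93 reactions in this class, a barrier's move has a median size of 0.3 kcal/mol, a gap's move one of 0.2 kcal/mol, and eight of ten gaps move by no more than 0.4 kcal/mol; among the 62 pairs with a called gap at M06-2X/def2-TZVP the order is the same at ωB97M-V/def2-TZVP for 59, the other way round for none and too close to call for 3; this pair is one of those counted. For a further pair of this class, take the gap at M06-2X/def2-TZVP as the estimate of the gap at ωB97M-V/def2-TZVP, usually to within 0.4 kcal/mol; a single barrier moves further, though by less than twice as much: 0.3 kcal/mol in the median against 0.2 kcal/mol; none of these numbers says how accurate either level is. For this pair the gap's move is 0.6 kcal/mol: beyond the 0.4 kcal/mol of eight in ten; the formyl member has the lower barrier at M06-2X/def2-TZVP and at ωB97M-V/def2-TZVP alike: the order holds.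

How often such an estimate holds was counted on some computed cases of the class; for further cases it may hold less often.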